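What has to happen in `CCC[S:7][O:9][CH2:4][C:5]#[C:2]C(C)(C)C>>CCC[S@@:7](=[O:9])[C:2](C(C)(C)C)=[C:5]=[CH2:4]`, and how far does its barrier depend on the kind of calculation?

Start with the bonds: C2-S7 has to form and C4-O9 has to break. As drawn, from left to right, this step is a [2,3]-sigmatropic rearrangement of a propargylic sulfenate to an allenyl sulfoxide. In the reactant, an unbranched propyl chain sits on S7, and S7 is joined by a single bond to O9. O9 carries the methylene carbon C4, and C4 is bonded to the alkyne carbon C5. The triple bond runs from C5 to C2, and C2 bears a tert-butyl group. At the saddle point the reacting atoms S7, O9, C4, C5 and C2 form a ring of five atoms. In the product, C5-C4 rises to a double bond and O9-S7 rises to a double bond, while the triple bond C2-C5 is now drawn as a double bond. S7 now bears O9, the propyl chain and C2, and it is drawn as a stereocentre. C2 bears the tert-butyl group and S7, and C4 is a terminal methylene end of the allene.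

Counted from the reactant at its lowest located minimum: electronic energies, gas phase, geometries from B3LYP-D3(BJ)/def2-SVP throughout. +1.4 kcal/mol: by so much this step's barrier moves from B3LYP-D3(BJ)/def2-SVP, 21.0 kcal/mol, to ωB97M-V/def2-TZVP, 22.4 kcal/mol. Computed alike, 138 steps of its class show a median move of +1.5 kcal/mol; the middle eight tenths reach from -0.5 kcal/mol to +4.0 kcal/mol: this step lies inside that span. The steps scatter around the class's median move, +1.5 kcal/mol, by more than its size, so mind the allowance first; the ωB97M-V/def2-TZVP barrier of a next step computed alike is estimated from its B3LYP-D3(BJ)/def2-SVP barrier by adding the class's median, and 2.5 kcal/mol is the allowance: for eight of ten or more of the counted steps the allowance was enough. The bare distance between this step's two barriers is 1.4 kcal/mol; once the median is added the distance is 0.1 kcal/mol (the sum: 22.5 kcal/mol): within the allowance. This step is itself among the 138 steps counted.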